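`CC[C@@H]1[C@@H]([N+](=O)[O-])[C@H:1]2[CH:2]=[N:9][C@:8]1(C)[N:3]=[N:4]2`

C8-N3 and N4-C1 have to break, and no bond has to be made between atoms that start out unbonded: `CC[C@@H]1[C@@H]([N+](=O)[O-])[C@H:1]2[CH:2]=[N:9][C@:8]1(C)[N:3]=[N:4]2>>CC[C@@H]1[C@@H]([N+](=O)[O-])[CH:1]=[CH:2][N:9]=[C:8]1C.[N:4]#[N:3]`.

The step drawn here, read from left to right, is a retro-Diels-Alder loss of dinitrogen from the bridged adduct of an azine and an alkene or allene.

The reactant is a bicycle with bridgeheads C1 and C8, joined by three bridges of two atoms each. One bridge is N3 and N4, doubly bonded to each other, with N3 on C8 and N4 on C1. The second is C2 and N9, also doubly bonded to each other, with C2 on C1 and N9 on C8. The third is a pair of saturated ring carbons: the one on C1 carries the nitro group, and the one on C8 carries the ethyl group. C1 and C2 each bear a hydrogen, and C8 bears a methyl group. With C8-N3 and N4-C1 broken, N3 and N4 leave as dinitrogen, and N3-N4 rises to a triple bond. The other product, `CC[C@H]1[C:8](C)=[N:9][CH:2]=[CH:1][C@@H]1[N+](=O)[O-]`, is a six-membered ring with N9 as its one nitrogen. In it, C1-C2 rises to a double bond, C8-N9 rises to a double bond, and C2-N9 drops to a single bond. C1 and C2 are now alkene carbons, and C8 is an imine carbon bearing the methyl group.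

The two barriers are taken from the reactant at its lowest located minimum; one level serves throughout, B3LYP-D3(BJ)/def2-SVP in the gas phase, for geometries and harmonic frequencies too; in this class one molecule passes through the saddle point.

At absolute zero the vibrations still hold energy, the zero-point energy; its change up to the saddle point corrects the electronic barrier.

With zero-point energy the barrier of this step reads 4.4 kcal/mol, in electronic energy 6.3 kcal/mol: they differ by the correction, -1.9 kcal/mol.

562 steps of the class are counted: their median correction is -1.9 kcal/mol, and four of five run from -2.0 kcal/mol to -1.7 kcal/mol; this step's correction lies inside that range.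

With 1.9 kcal/mol taken off, the electronic barrier met the barrier with zero-point energy within 0.2 kcal/mol in at least four of five counted steps; the same serves for a further step of the class.

Here: 6.3 kcal/mol less 1.9 kcal/mol leaves 4.4 kcal/mol, against 4.4 kcal/mol computed: 0.0 kcal/mol apart, inside the margin.

How often such an estimate holds was counted on some computed cases of the class; for further cases it may hold less often.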